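Notes on one step, forecast against calculation. What the forecaster had: the drawing of the step, the bonds that change, the level of theory and the medium. What it lacked: every number from the calculation. The step as drawn is `c1ccc([C:3]#[N+:6][S-:4])cc1.CC(C)[C:9]#[CH:8]>>CC(C)[c:9]1[s:4][n:6][c:3](-c2ccccc2)[cH:8]1`.

As drawn, from left to right, this step is a 1,3-dipolar cycloaddition of a nitrile sulfide to an alkyne. Partner A is `[S-:4][N+:6]#[C:3]c1ccccc1`, which bears C3, S4 and N6, and partner B is `[CH:8]#[C:9]C(C)C`, which bears C8 and C9.

Reading the drawing: C3 carries the phenyl ring and is triple-bonded to N6, N6 carries S4, and the formal charges are plus on N6 and minus on S4. C8 is the terminal alkyne carbon with its hydrogen, and C9 carries the isopropyl group. Two bonds form, C3-C8 and S4-C9. In the product C8 keeps its hydrogen and sits between C3 and C9, and N6 stays bonded to S4. The product ring has five members.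

The forecaster expected the closure of that ring to be strongly exothermic. It reasoned that the transition state should therefore be early. The forecaster thought of partner A as a reactive and poorly stabilized dipole. It reasoned that such a dipole should react readily from the complex of the two partners. Sulfur was expected to form long bonds and to reach far with its lone pair. The forecaster expected S4-C9 to stand well beyond C3-C8 at the saddle point. It reasoned that both should stay far from their final values at an early transition state.

Now the calculation. What does the saddle point look like? The optimised structure has a single imaginary frequency of 372i cm-1, and along the path the bonds change in one stage. Of the stretching of the two forming bonds in the imaginary mode, C3-C8 makes up 79%, and of the stretching of the two forming bonds in the imaginary mode, S4-C9 makes up 21%.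

Next, the two contacts one at a time, starting with the carbon-carbon one. The optimised geometry has C3-C8 measuring 2.25 Å at the transition state. The forecast of 2.25 Å for C3-C8 was exactly right, which counts as a hit. Over at the sulfur end, the same geometry has S4-C9 measuring 2.84 Å. The forecast of 2.55 Å for S4-C9 was 0.29 Å too short. For scale, the closed ring has C3-C8 measuring 1.44 Å at the product end of the path and S4-C9 measuring 1.74 Å.

How far have the bonds come? By bond order is meant the Wiberg bond order in the IAO basis, by charge the IAO charge, at B3LYP-D3(BJ)/def2-SVP. The two new contacts stand at a bond order of 0.25 for C3-C8 at the transition state and a bond order of 0.20 for S4-C9. The multiple bonds of the two partners stand at a bond order of 2.15 for C3-N6 and a bond order of 2.62 for C8-C9. C3-C8 has covered 20% of the way to its product bond order, and S4-C9 has covered 17% of the way to its product bond order. On average the two forming bonds stand at 19% of their change in bond order. The blind forecast that the transition state would be early holds: the transition state is early.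

Now the frontier orbitals of the two partners. Partner A comes with the HOMO of partner A at -5.7 eV at B3LYP-D3(BJ)/def2-SVP and the LUMO of partner A at -1.9 eV at B3LYP-D3(BJ)/def2-SVP. Partner B comes with the HOMO of partner B at -7.3 eV at B3LYP-D3(BJ)/def2-SVP and the LUMO of partner B at 1.0 eV at B3LYP-D3(BJ)/def2-SVP. Pairing them across the two molecules, the gap from the HOMO of partner B to the LUMO of partner A at B3LYP-D3(BJ)/def2-SVP, 5.3 eV, is smaller than the gap from the HOMO of partner A to the LUMO of partner B at B3LYP-D3(BJ)/def2-SVP, 6.8 eV.

Energies next. The level is ωB97X-D/def2-TZVP//B3LYP-D3(BJ)/def2-SVP in the gas phase, the energies are given in enthalpy and a barrier is counted from the complex of the two partners, unless something else is named. Getting each partner into its shape at the saddle point has a price, and the electronic distortion energy of partner B at B3LYP-D3(BJ)/def2-SVP in the gas phase, 7.5 kcal/mol, is smaller than that of partner A, 13.3 kcal/mol. In the balance against the attraction between the partners, the 13.3 kcal/mol of electronic energy to distort partner A, the 7.5 kcal/mol of electronic energy to distort partner B and the electronic interaction energy of -14.0 kcal/mol between them add up to the barrier of 6.8 kcal/mol in electronic energy above the separated molecules at B3LYP-D3(BJ)/def2-SVP in the gas phase.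

For the whole step the calculation arrives at a -76.4 kcal/mol reaction energy between the minima at the two ends of the path, in enthalpy at ωB97X-D/def2-TZVP//B3LYP-D3(BJ)/def2-SVP in the gas phase. Last, the climb itself, where the step carries a barrier that comes to 17.8 kcal/mol above the complex of the two partners, in enthalpy at ωB97X-D/def2-TZVP//B3LYP-D3(BJ)/def2-SVP in the gas phase. The blind forecast of 14.5 kcal/mol for the barrier in enthalpy above the complex of the two partners at ωB97X-D/def2-TZVP//B3LYP-D3(BJ)/def2-SVP in the gas phase was 3.3 kcal/mol too low.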